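How do I read `N#Cc1cccc(-[n:9]2[n:3][n:5][c:7](C(F)(F)F)[n:6]2)c1>>N#Cc1cccc([N-:9][N+:6]#[C:7]C(F)(F)F)c1.[N:3]#[N:5]`: which bonds change there, and how high is its barrier?

Two bonds have to break here, C7-N5 and N9-N3, and no bond forms between atoms that start apart. The step drawn here, read from left to right, is a loss of dinitrogen from a 2,5-disubstituted tetrazole to a nitrile imine. Take the left-hand side, which is one molecule. Its five-membered ring holds four nitrogens and one carbon, and going round it the atoms run N9, N3, N5, C7, N6 and back to N9. Two ring atoms carry substituents. N9 bears a benzene ring, and that benzene ring has a cyano group meta to N9. C7 bears a trifluoromethyl group. N3, N5 and N6 carry no substituent. The cyano group, the benzene ring and the trifluoromethyl group stand outside the bonds that change.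

Now read the ring bond by bond. Of its five ring bonds, C7-N5 and N9-N3 are the two that break. Those two breaks take out the neighbouring atoms N3 and N5 as a pair, still joined to each other. N9, N6 and C7 stay joined as an open chain, and one molecule has become two.

On the right, N3-N5 is drawn as the triple bond of dinitrogen, a molecule of its own. C7-N6 is drawn as a triple bond as well. N6 now carries a formal positive charge and N9 a formal negative charge. C7 has N6 and the trifluoromethyl group as its two neighbours.

Both barriers count from the reactant at its lowest located minimum, at B3LYP-D3(BJ)/def2-SVP, with geometries and harmonic frequencies of that level, as an ideal gas at 298.15 K and 1 atm; in this class one molecule passes through the saddle point. Added here are the changes in zero-point energy and thermal enthalpy and the entropy term, which is minus the temperature times the change in entropy. This reaction's barrier: 38.8 kcal/mol in electronic energy, 35.1 kcal/mol in free energy; the correction is -3.7 kcal/mol. By itself the entropy term is -0.8 kcal/mol: on one molecule's way to the saddle point, translation and nearly all rotation stay as they were. Over 197 counted reactions of the class: a median of -4.7 kcal/mol, -5.0 kcal/mol to -4.1 kcal/mol for four in five; here it lies over that range. For a further reaction of the class: its electronic barrier less 4.7 kcal/mol, margin 0.6 kcal/mol: enough in at least four of five counted reactions. 38.8 kcal/mol less 4.7 kcal/mol leaves 34.1 kcal/mol; computed: 35.1 kcal/mol; the gap, 1.0 kcal/mol, lies outside the margin.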